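Which bonds have to be made and broken in `CC(=O)c1cc[n:7]cc1.FC(F)(F)[C:5](=[O:2])[O:6][OH:9]>>CC(=O)c1cc[n+:7]([O-:9])cc1.FC(F)(F)[C:5]([OH:2])=[O:6]`, atom by atom?

The step drawn here, read from left to right, is an oxidation of a pyridine at nitrogen to its N-oxide by a peracid.

N7-O9 forms and H9-O2 forms; O9-H9 breaks and O9-O6 breaks. Two molecules stand on the left. One of them, `CC(=O)c1cc[n:7]cc1`, is a pyridine with an acetyl group on the ring carbon opposite the ring nitrogen N7, and N7 carries no formal charge as drawn. The other, `[O:2]=[C:5]([O:6][OH:9])C(F)(F)F`, is the peracid. A trifluoromethyl group stands on its carbonyl carbon C5, and O2 is its carbonyl oxygen. O6 and O9 form a chain of two oxygens, and O9 at the end of that chain bears the hydrogen H9. Two molecules stand on the right as well. One of them, `CC(=O)c1cc[n+:7]([O-:9])cc1`, is the N-oxide of the pyridine: N7 bears a formal positive charge, O9 bears a formal negative charge, and the molecule is neutral overall. The other, `[O:6]=[C:5]([OH:2])C(F)(F)F`, is trifluoroacetic acid, with the former H9 on O2. C5-O2 drops to a single bond, and O6-C5 rises to a double bond. The carbonyl oxygen of the peracid and the carbonyl oxygen of the acid are different atoms: O2 on the left, O6 on the right. O9 has exchanged its two bonds, to O6 and to H9, for a single bond to N7.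

In this class two molecules become two others; the level is B3LYP-D3(BJ)/def2-SVP in the gas phase, for geometries and harmonic frequencies too; the two reaction energies told here are taken between the separate, relaxed molecules of the two sides, as the product side's energy less the reactant side's; each species counts as an ideal gas at 1 atm, 298.15 K.

In electronic energy the reaction energy is -31.9 kcal/mol, in free energy -30.5 kcal/mol: this step's correction comes to +1.4 kcal/mol.

By itself the entropy term is +0.8 kcal/mol: no molecule is gained or lost, so little free motion is traded for vibration or back; the rest of the correction, +0.6 kcal/mol, is zero-point energy and thermal enthalpy.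

Taking every class together, over 2,071 computed steps in which two molecules become two others, none larger than 23 non-hydrogen atoms, the median correction is +1.9 kcal/mol, four in five from +0.1 kcal/mol to +3.7 kcal/mol; where no class is known, add 1.9 kcal/mol to the electronic reaction energy and keep a margin of 1.8 kcal/mol. A step run backwards has the opposite correction, though, so that estimate holds only for steps like those counted.

Within the class, over 58 counted steps, the correction has its median at +1.0 kcal/mol; +0.8 kcal/mol to +1.7 kcal/mol holds four of five; the step told here stands inside that range.

For a further step of the class: add 1.0 kcal/mol to its electronic reaction energy to obtain the one in free energy; margin 0.7 kcal/mol (how far that range reaches from its median); both margins are on the correction between the two kinds of energy, neither on the level's own error.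

The coarser rule, worked on this step, gives -30.0 kcal/mol where the calculation has -30.5 kcal/mol: 0.5 kcal/mol apart, inside the coarser rule's margin of 1.8 kcal/mol.

With the class known, -31.9 kcal/mol plus 1.0 kcal/mol comes to -30.9 kcal/mol, which leaves 0.4 kcal/mol to the computed -30.5 kcal/mol, inside the class's margin of 0.7 kcal/mol; of the two the class's rule lands nearer.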